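`O=C[C:1]([CH:4]=[CH2:7])=[CH2:5].Fc1cc(F)cc(C[CH:2]=[O:3])c1`

C1 carries a formyl group, the methylene end C5 and a vinyl arm made of C4 and C7. C2 is an aldehyde carbon, double-bonded to O3 and joined to a methylene that leads to a difluorophenyl ring. As drawn: `O=C[C:1]([CH:4]=[CH2:7])=[CH2:5].Fc1cc(F)cc(C[CH:2]=[O:3])c1>>O=C[C:1]1=[CH:4][CH2:7][O:3][C@@H:2](Cc2cc(F)cc(F)c2)[CH2:5]1`.

The step drawn here, read from left to right, is a hetero-Diels-Alder reaction of a diene with a heterodienophile.

C5-C2 forms and C7-O3 forms. C1-C4 rises to a double bond. C5-C1 drops to a single bond, C4-C7 drops to a single bond and C2-O3 drops to a single bond. The product ring has six atoms, with O3 among them.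

What could be guessed from the drawing alone? The forecaster reasoned that the formyl group on C1 would draw electron density from the diene and make it a poor nucleophile. It also reasoned that an aldehyde with nothing activating O3 would be a weak electrophile. The forecaster judged that the two reacting pi systems would be poorly matched. For the overall energy, the forecaster expected the new carbon-oxygen single bond to repay the strong carbonyl pi bond only in part. The conjugation of the C1-C4 alkene with the formyl group should help. It concluded that the step would run less downhill than an all-carbon cycloaddition.

A note for later: energies are given in electronic energy at ωB97M-V/def2-TZVP//B3LYP-D3(BJ)/def2-SVP in the gas phase and a barrier is counted from the separated molecules, unless something else is named. The calculation arrives at a barrier that comes to 21.6 kcal/mol in electronic energy above the separated molecules at ωB97M-V/def2-TZVP//B3LYP-D3(BJ)/def2-SVP in the gas phase. On the barrier: the blind forecast of 26.0 kcal/mol for the barrier in electronic energy above the separated molecules at ωB97M-V/def2-TZVP//B3LYP-D3(BJ)/def2-SVP in the gas phase came out 4.4 kcal/mol too high.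

Now the same saddle point in other kinds of energy. Adding zero-point energy brings a barrier that comes to 23.7 kcal/mol in electronic energy with zero-point energy above the separated molecules at ωB97M-V/def2-TZVP//B3LYP-D3(BJ)/def2-SVP in the gas phase. Enthalpy comes next, with a barrier that comes to 22.7 kcal/mol in enthalpy above the separated molecules at ωB97M-V/def2-TZVP//B3LYP-D3(BJ)/def2-SVP in the gas phase.

The free energy of activation is the difference in free energy between the saddle point and its starting state. The harmonic treatment yields a barrier that comes to 38.2 kcal/mol in free energy (harmonic, 1 atm) above the separated molecules at ωB97M-V/def2-TZVP//B3LYP-D3(BJ)/def2-SVP in the gas phase. Changing the treatment of the low modes leaves a barrier that comes to 38.8 kcal/mol in free energy (low modes after Grimme, 1 atm) above the separated molecules at ωB97M-V/def2-TZVP//B3LYP-D3(BJ)/def2-SVP in the gas phase. The standard state is the last switch. The harmonic treatment now yields a barrier that comes to 36.3 kcal/mol in free energy (harmonic, 1 M) above the separated molecules at ωB97M-V/def2-TZVP//B3LYP-D3(BJ)/def2-SVP in the gas phase. The low-mode treatment yields a barrier that comes to 36.9 kcal/mol in free energy (low modes after Grimme, 1 M) above the separated molecules at ωB97M-V/def2-TZVP//B3LYP-D3(BJ)/def2-SVP in the gas phase.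

Where does the count start? The complex of the two partners is the other zero, and from it the step has a barrier that comes to 27.1 kcal/mol in electronic energy above the complex of the two partners at ωB97M-V/def2-TZVP//B3LYP-D3(BJ)/def2-SVP in the gas phase. In free energy, the same zero gives a barrier that comes to 31.4 kcal/mol in free energy (harmonic, 1 M) above the complex of the two partners at ωB97M-V/def2-TZVP//B3LYP-D3(BJ)/def2-SVP in the gas phase.

Now the gap between the two zeros themselves. Counted from the complex of the two partners the barrier in electronic energy at B3LYP-D3(BJ)/def2-SVP in the gas phase is 7.3 kcal/mol higher than counted from the separated molecules. Keep basis-set superposition in mind: with a double-zeta basis, partners that sit close use each other's basis functions, so the complex and the saddle point both come out a few kcal/mol too low relative to the separated molecules.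

That leaves where the step leads. The step ends with a reaction energy of -33.7 kcal/mol in electronic energy between the separate, relaxed molecules of the two sides at ωB97M-V/def2-TZVP//B3LYP-D3(BJ)/def2-SVP in the gas phase. The blind forecast of -16.0 kcal/mol for the reaction energy in electronic energy between the separate, relaxed molecules of the two sides at ωB97M-V/def2-TZVP//B3LYP-D3(BJ)/def2-SVP in the gas phase came out 17.7 kcal/mol too high. The path has a reaction energy of -25.0 kcal/mol in electronic energy between the minima at the two ends of the path at ωB97M-V/def2-TZVP//B3LYP-D3(BJ)/def2-SVP in the gas phase. The step also has a reaction energy of -23.8 kcal/mol in electronic energy between the minima at the two ends of the path at B3LYP-D3(BJ)/def2-SVP in the gas phase.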